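The ring in which the bonds change is the ring of the reacting atoms at the saddle point of this step: `C/[CH:4]=[CH:8]/[CH2:6][CH2:7]/[CH:1]=[CH:2]/C1CC1>>C[C@H:4]([CH:8]=[CH2:6])[C@H:2](C1CC1)[CH:1]=[CH2:7]`. At that saddle point the six atoms C4, C8, C6, C7, C1 and C2 form a chair. Read the reactant along its chain. A methyl group stands on C4, and C4 is doubly bonded to C8. C8 carries the methylene carbon C6, C6 is joined to the other methylene carbon C7, and C7 carries C1. C1 is doubly bonded to C2, and C2 bears a cyclopropyl group. Both double bonds are drawn trans. So the chain holds two carbon-carbon double bonds with two methylene carbons between them, and the single bond C6-C7 links two three-carbon units: C4, C8 and C6 on one side, C2, C1 and C7 on the other. Each unit ends in a carbon with a substituent, C4 with the methyl group and C2 with the cyclopropyl group. These two ends are the ones that meet. C4-C2 is the new bond, and C6-C7 is lost. The double bonds shift with them: C8-C6 rises to a double bond and C7-C1 rises to a double bond, while C4-C8 drops to a single bond and C1-C2 drops to a single bond. One carbon-carbon single bond forms and one breaks, so the product is an isomer of the reactant. In the product as drawn, C4 and C2 are neighbouring stereocentres, and the former methylene carbons C6 and C7 are the terminal carbons of two vinyl groups. What the drawn structures leave open is the height of the barrier on the way through that chair. Energies are electronic, at B3LYP-D3(BJ)/def2-SVP; the barrier is counted from the minimum at the reactant end of the path; each number in a solvent rests on single points at the gas-phase geometries and is set against the gas phase; 0.5 kcal/mol or less counts as about the same. For this step the calculation finds a barrier of 35.9 kcal/mol in the gas phase. The methyl group stays on C4 in reactant and product. For acetonitrile, the conductor-like model raises the barrier by 0.5 kcal/mol; SMD raises it by 1.6 kcal/mol: the first counts as about the same as in the gas phase. The cyclopropyl group stays on C2 in reactant and product, with its three-membered ring intact as drawn. For toluene, the conductor-like model raises the barrier by 0.3 kcal/mol; SMD raises it by 1.5 kcal/mol: the first counts as about the same as in the gas phase. Acetonitrile and toluene leave the barrier about where the other does, 0.2 kcal/mol apart, both in the conductor-like model. The charges are IAO charges. The labelled atoms are the chain carbons C4, C8, C6, C7, C1 and C2 as drawn; at them C4-C2 forms, C6-C7 breaks, C8-C6 and C7-C1 rise to double bonds, and C4-C8 and C1-C2 drop to single bonds. Signs aside, the labelled atoms bear about as much charge at the transition state as at the reactant end of the path. In every 100 steps computed alike whose labelled atoms bear about as much charge, signs aside, at the transition state, acetonitrile in the conductor-like model lowers the barrier in 48, raises it in 17 and leaves it about the same in 35: this step belongs to the 35 with about the same barrier; in SMD acetonitrile raises this step's barrier.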